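Start with what sits on the reacting atoms. One partner, `[H]/[N:3]=[C:5](\N)[C:7](C)=[C:9](N)N`, is a four-atom chain N3, C5, C7, C9 with two double bonds as drawn. N3 is an imine nitrogen bearing one hydrogen. C5 carries an amino group, C7 carries a methyl group, and C9 at the other end carries two amino groups. The second partner is dihydrogen, `[H][H]`. In the product `C[C:7]([CH:9](N)N)=[C:5](N)[NH2:3]` each chain end has picked up one hydrogen atom. C9-Ha forms, N3-Hb forms and Ha-Hb breaks. In the drawing C5-N3 drops to a single bond, C5-C7 rises to a double bond, and C9-C7 drops to a single bond. The four chain atoms and the two hydrogen atoms make up a ring of six atoms at the transition state.

What would one expect from these structures alone? The forecaster reasoned that the two amino groups make C9 a natural taker of a hydride-like hydrogen. It reasoned that N3, with the amino group next door on C5, should be basic and should pull Hb over as a proton. The forecaster thought that this pull is the stronger interaction, so the hydrogen-hydrogen bond should give way before the carbon-hydrogen bond closes. It expected a single stage all the same, since charge should be able to spread smoothly along the chain. The forecaster argued that dihydrogen is a poor partner with a strong bond, so the barrier should be high, but that the substituents should ease it compared with a plain diene. The forecaster pictured a partly broken hydrogen-hydrogen bond and partly made new bonds at the top, so the transition state should lie midway.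

Now walk along the path. A word on conventions: energies are given in electronic energy at B3LYP-D3(BJ)/def2-SVP in the gas phase, unless something else is named, and a barrier is counted from the complex of the two partners. Also, the charges are IAO charges and the bond orders are of Wiberg's kind, in the IAO basis. Look at the reactant end of the stretch, at where the two hydrogen atoms stand relative to N3 and C9: at 4% of the stretch of the path in which the bonds change the electronic energy at B3LYP-D3(BJ)/def2-SVP in the gas phase is 13.9 kcal/mol above the complex of the two partners, with C9-Ha at 2.47 Å (bond order 0.01), N3-Hb at 1.88 Å (0.08), Ha-Hb at 0.78 Å (0.90). The next thing to look at is the top of the climb. There the calculation gives a 36.3 kcal/mol barrier in electronic energy above the complex of the two partners at B3LYP-D3(BJ)/def2-SVP in the gas phase, and beside it a 38.9 kcal/mol barrier in electronic energy above the complex of the two partners at ωB97M-V/def2-TZVP//B3LYP-D3(BJ)/def2-SVP in the gas phase. On the height: the blind forecast of 33.0 kcal/mol for the barrier in electronic energy above the complex of the two partners at B3LYP-D3(BJ)/def2-SVP in the gas phase came out 3.3 kcal/mol too low. As for the location of the top, the transition state comes at 60% of the stretch of the path in which the bonds change. On that position: the blind forecast that the transition state would be central holds: judged by how far the bond changes have come, the transition state is central.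

Where does each of the three bonds to Ha and Hb stand at the top? According to the calculation, Ha-Hb and N3-Hb are about equally far along at the transition state, and N3-Hb is further along than C9-Ha at the transition state. On the sequence along the whole path: the blind forecast that Ha-Hb would change before C9-Ha along the path has the numbers leaning for it: they put Ha-Hb ahead, though not by enough on every measure for a firm call. On the shape of the path: the forecast that the path would run in one stage holds: the path runs in one stage.

What remains is the product end, with the same three distances to check: at 96% of the stretch of the path in which the bonds change the electronic energy at B3LYP-D3(BJ)/def2-SVP in the gas phase is 14.9 kcal/mol above the complex of the two partners, with C9-Ha at 1.26 Å (bond order 0.82), N3-Hb at 1.04 Å (0.85), Ha-Hb at 1.56 Å (0.04).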